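Question: how does the rearrangement `C=C[C@@H:5]([O:9][CH:6]=[CH2:3])[CH:4]=[CH2:2]>>C=C/[CH:5]=[CH:4]/[CH2:2][CH2:3][CH:6]=[O:9]` run along its path, where does its transition state lie, and how high is the barrier?

Start with the reactant `[CH2:3]=[CH:6][O:9][CH:5](C=C)[CH:4]=[CH2:2]` as drawn. C5 is a carbon with four neighbours: a hydrogen, the oxygen O9, the vinyl group made of C4 and C2, and a second vinyl group that carries no label. O9 links C5 to another vinyl group, made of C6 and C3. The chain C2, C4, C5, O9, C6, C3 therefore has two methylene ends, C2 and C3. In the product `C=C/[CH:5]=[CH:4]/[CH2:2][CH2:3][CH:6]=[O:9]` these two ends are joined. C3-C2 forms and O9-C5 breaks. C6-O9 rises to a double bond, which gives the aldehyde group, and C5-C4 rises to a double bond next to the unlabelled vinyl group, which gives a diene. C3-C6 drops to a single bond, and C4-C2 drops to a single bond. The reacting atoms form a ring of six atoms at the transition state, in a chair shape.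

What would one expect from the structures alone? The forecaster reasoned that the extra vinyl group on C5 should stabilise the carbon fragment as the carbon-oxygen bond stretches. It therefore expected the cleavage of that bond to run ahead of the making of the new carbon-carbon bond. The forecaster judged that the new carbonyl group and the diene would make the reaction release energy, yet it held that the amount of bond reorganisation should keep the transition state central. The forecaster thought that the extra vinyl group would weaken the carbon-oxygen bond, so it expected a barrier under that of a plain parent compound. It expected a single transition state with no intermediate on the way.

Now follow the path from the reactant end. Two conventions come in here: what follows is electronic energy at B3LYP-D3(BJ)/def2-SVP in the gas phase wherever nothing else is named, with each barrier counted from the minimum at the reactant end of the path, and bond orders are Wiberg bond orders in the IAO basis and charges are IAO charges. The place to look at is the pair of methylene ends and the bond from oxygen to C5. 1% into the stretch of the path in which the bonds change, the electronic energy at B3LYP-D3(BJ)/def2-SVP in the gas phase stands at 9.9 kcal/mol above the minimum at the reactant end of the path; C3-C2 is 2.86 Å long (bond order 0.03), O9-C5 is 1.48 Å long (0.85).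

Next, look at the same two bonds at the top of the energy profile. 38% into that stretch the energy stands at 20.9 kcal/mol; C3-C2 is 2.54 Å long (bond order 0.23), O9-C5 is 1.95 Å long (0.40). This is the saddle point of the chair ring, and the calculation gives a barrier of 20.9 kcal/mol in electronic energy above the minimum at the reactant end of the path at B3LYP-D3(BJ)/def2-SVP in the gas phase. On the same geometry the calculation gives a barrier of 28.3 kcal/mol in electronic energy above the minimum at the reactant end of the path at M06-2X/def2-TZVP//B3LYP-D3(BJ)/def2-SVP in the gas phase.

What became of the guesses? On the height of the climb, the blind forecast of 26.0 kcal/mol for the barrier in electronic energy above the minimum at the reactant end of the path at B3LYP-D3(BJ)/def2-SVP in the gas phase came out 5.1 kcal/mol too high. On the sequence of the two bonds, the blind forecast that O9-C5 would change before C3-C2 along the path holds: along the path O9-C5 changes before C3-C2. On the place of the saddle point, the forecast that the transition state would be central does not hold: judged by how far the bond changes have come, the transition state is early. On the course of the path as a whole, the forecast that the path would run in one stage holds: the path runs in one stage.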